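What stands at the reactant end of the path, before any bond has started to change? A single neutral molecule, and the whole step runs inside it: `CC(C)C/[CH:6]=[CH:1]/[CH2:4][B:7]1OCCO1>>CC(C)C[C@@H:6]([CH:1]=[CH2:4])[B:7]1OCCO1`. The step drawn here, read from left to right, is a 1,3-borotropic shift of an allylboron compound.

What does the reactant hold at its reacting atoms? In `CC(C)C/[CH:6]=[CH:1]/[CH2:4][B:7]1OCCO1` the reacting atoms form a chain of three carbons with a boron at one end. C6 is joined to C1 by a double bond, C1 is joined to C4 by a single bond, and C4 is joined to B7 by a single bond. Boron is bonded to three atoms here: C4 and two oxygens.

Which groups sit on these atoms? C4 is a methylene carbon, with two hydrogens beside its bonds to C1 and B7. C1 bears one hydrogen and stands in the middle of the chain. C6 bears one hydrogen and an isobutyl group, the only carbon substituent on the chain. The two oxygens on B7 belong to the boron's ring. That ring is five-membered as drawn: one boron, two oxygens and two methylene carbons.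

Which bonds change between the two ends? B7-C6 forms. B7-C4 breaks. C4-C1 rises to a double bond. C1-C6 drops to a single bond. One bond to boron is made and one is lost, while the carbon-carbon double bond changes place along the chain. C1 gains no bond to boron in either structure, and the oxygens of the ring keep their bonds to B7.

What stands at the product end? The product is `CC(C)C[C@@H:6]([CH:1]=[CH2:4])[B:7]1OCCO1`, an isomer of the reactant with the same atoms. B7 now sits on C6, and C4 has become a terminal methylene carbon. C1 and C4 make up a vinyl group on C6. C6 therefore carries four different groups: a hydrogen, the isobutyl group, the vinyl group and the boron with its ring. It is a stereocentre, drawn as one configuration, whereas the reactant has no stereocentre.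

At B3LYP-D3(BJ)/def2-SVP in the gas phase: electronic energies, counted from the minimum at the reactant end of the path; a bond's progress is the share made of its change in Wiberg bond order between the path's two ends. 42.4 kcal/mol up to the saddle point, +4.5 kcal/mol from end to end of the path. The saddle point in numbers: B7-C6 1.82 Å (bond order 0.52) and B7-C4 1.88 Å (bond order 0.49).

On the mean the two forming and breaking bonds have come 53% of their way at the saddle point; the 135 steps of its class computed alike show a median of 54%, eight of ten between 49% and 59%: this step lies inside that span. Halved at the median of their reaction energies, +4.5 kcal/mol, these steps show a median of 52% at the saddle points of the less uphill half and of 54% in the other half: 2 points apart, the less uphill half the less far along, but step by step the tie is weak (a correlation of +0.49 between reaction energy and progress; under +0.50): in this class the two halves do not part clearly; this step is of the less uphill half. Three classes, computed alike and ordered by their median reaction energies, each with that median and, behind it, the median of how far the bonds have come at its saddle points: a 1,3-dipolar cycloaddition of a nitrone to an alkyne, 229 steps: -43.2 kcal/mol, 31%; a 1,3-dipolar cycloaddition of a nitrile oxide to an alkene, 1,479 steps: -34.6 kcal/mol, 26%; this step's class, 135 steps: +4.5 kcal/mol, 54%. Eight of ten or more of the steps of this step's class keep within 5 points of its median; allow for as much on a next step of the class. At the more reliable ωB97M-V/def2-TZVP the median reaction energy for the 1,3-dipolar cycloaddition of a nitrile oxide to an alkene would be about -45 kcal/mol in place of -34.6 kcal/mol.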